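Bonds in play, read off the drawing: `C[S:6](C)=O.C[C:8](=[O:3])[O:5][OH:7]>>C[S:6](C)(=O)=[O:7].C[C:8]([OH:3])=[O:5]`. S6-O7 and H7-O3 form, O7-H7 and O7-O5 break. The step drawn here, read from left to right, is an oxidation of a sulfoxide to a sulfone by a peracid.

Reading the labels: in `C[C:8](=[O:3])[O:5][OH:7]`, O7 is bonded to O5 and to H7, O5 is bonded to C8, and C8 carries the doubly bonded O3 and a methyl group. In `C[S:6](C)=O`, S6 carries two methyl groups and one oxygen. On the product side S6 holds O7 as a second oxygen, the former H7 is bonded to O3, O5-C8 rises to a double bond and C8-O3 drops to a single bond. So O7 is the atom that changes partners: O5 and H7 go, S6 comes. H7 changes partners as well, from O7 to O3, both oxygens of the peracid.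

The drawing holds no energies, and three questions stay open. How high is the barrier at the level of the geometry? How far does that barrier differ at each other level? And what is the reaction energy at each of them?

The saddle point and the minima on both sides were optimised at B3LYP-D3(BJ)/def2-SVP, and every other level below is a single point on those structures. For these notes, the level is B3LYP-D3(BJ)/def2-SVP in the gas phase and the energies are given in electronic energy, unless something else is named; a barrier is counted from the separated molecules.

Shifts come first, one basis set after another to start with: going from B3LYP-D3(BJ)/def2-SVP to B3LYP-D3(BJ)/6-31G(d)//B3LYP-D3(BJ)/def2-SVP, in electronic energy in the gas phase, moves the barrier, counted from the separated molecules, by 0.8 kcal/mol, which counts as about the same. Then one functional after another on the basis set of the geometry: going from B3LYP-D3(BJ)/def2-SVP to ωB97X-D/def2-SVP//B3LYP-D3(BJ)/def2-SVP, in electronic energy in the gas phase, raises the barrier, counted from the separated molecules, by 10.2 kcal/mol. The remaining level swaps functional and basis set at once: going from B3LYP-D3(BJ)/def2-SVP to M06-2X/def2-TZVP//B3LYP-D3(BJ)/def2-SVP, in electronic energy in the gas phase, raises the barrier, counted from the separated molecules, by 14.6 kcal/mol.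

Now the barriers themselves, in the same order, with the geometry's own level heading the list. The calculation gives a 6.2 kcal/mol barrier in electronic energy above the separated molecules at B3LYP-D3(BJ)/def2-SVP in the gas phase. Next stands a 5.4 kcal/mol barrier in electronic energy above the separated molecules at B3LYP-D3(BJ)/6-31G(d)//B3LYP-D3(BJ)/def2-SVP in the gas phase. Then comes a 16.4 kcal/mol barrier in electronic energy above the separated molecules at ωB97X-D/def2-SVP//B3LYP-D3(BJ)/def2-SVP in the gas phase. The list of barriers closes with a 20.8 kcal/mol barrier in electronic energy above the separated molecules at M06-2X/def2-TZVP//B3LYP-D3(BJ)/def2-SVP in the gas phase.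

That leaves the reaction energies, same order again. Computed for the step is a -53.5 kcal/mol reaction energy in electronic energy between the separate, relaxed molecules of the two sides at B3LYP-D3(BJ)/def2-SVP in the gas phase. Next stands a -55.9 kcal/mol reaction energy in electronic energy between the separate, relaxed molecules of the two sides at B3LYP-D3(BJ)/6-31G(d)//B3LYP-D3(BJ)/def2-SVP in the gas phase. Then comes a -57.9 kcal/mol reaction energy in electronic energy between the separate, relaxed molecules of the two sides at ωB97X-D/def2-SVP//B3LYP-D3(BJ)/def2-SVP in the gas phase. The list closes with a -71.0 kcal/mol reaction energy in electronic energy between the separate, relaxed molecules of the two sides at M06-2X/def2-TZVP//B3LYP-D3(BJ)/def2-SVP in the gas phase. Outside that comparison, ωB97M-V/def2-TZVP, which benchmarks usually find more accurate, gives this step a barrier of 17.8 kcal/mol on the same geometries. ωB97M-V/def2-TZVP also gives this step a reaction energy of -71.5 kcal/mol, though there it is not clearly the better level.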